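A: Start with the drawn reactant, `C[NH:7][CH2:3][CH:2](N)[NH2:4]`. C2 carries two amino groups, and one of them is N4. C3, the neighbouring methylene carbon, carries the methylamino group through N7.

B: And the step itself?

A: As drawn, it is `C[NH:7][CH2:3][CH:2](N)[NH2:4]>>C[NH:7][CH:2](N)[CH2:3][NH2:4]`. The two nitrogens trade carbons. C2-N7 and C3-N4 form, while C2-N4 and C3-N7 break. The reacting atoms form a ring of four atoms at the transition state.

B: What would one anticipate from the structures alone?

A: The forecaster reasoned that two strong carbon-nitrogen bonds would have to loosen at once. It reasoned that no low-lying pi system would be there to relay electrons. The forecaster judged such a four-centre exchange to be intrinsically costly.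

B: Would the two carbons behave alike?

A: The forecaster reasoned that the amino group on C2 would accommodate cationic character, so the bonds to C2 should be the most loosened. N7 should be pulled toward C2, and C3-N7 should already be stretched. C3-N4 should trail, since it would be forming toward the less stabilized carbon. The forecaster expected C3-N4 to be the longer of those two bonds, and it expected C3-N7 to be the further along.

B: Then let us see the optimised geometry.

A: The optimised transition state shows C2-N7 at 2.34 Å and C3-N4 at 1.98 Å and C2-N4 at 2.31 Å and C3-N7 at 1.98 Å at the transition state. The forecast of 2.15 Å for C3-N4 was 0.17 Å too long. The forecast of 2.00 Å for C3-N7 was 0.02 Å too long, which counts as a hit.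

B: What were the breaking bonds like at the outset?

A: The calculation has C2-N4 measuring 1.46 Å at the reactant end of the path, with C3-N7 measuring 1.45 Å.

B: How far has each bond travelled by the saddle point?

A: Here, by bond order is meant the Wiberg bond order in the IAO basis, by charge the IAO charge. C2-N4 has made 79% of its change in bond order at the transition state, and C3-N7 has made 63% of its change in bond order. Of the forming pair, C3-N4 has made 38% of its change in bond order, while C2-N7 has made 19% of its change in bond order. The blind forecast that C3-N7 would be further along than C3-N4 at the transition state holds: at the transition state, C3-N7 is further along than C3-N4. Along the path C2-N7 lags behind C2-N4.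

B: Where does that put the saddle point overall?

A: The four forming and breaking bonds have made 50% of their change in bond order on average at the transition state, and the transition state is central. The path has a single stage.

B: How high is the climb?

A: Unless something else is named, an energy here is an electronic energy at B3LYP-D3(BJ)/def2-SVP in the gas phase, and a barrier is counted from the minimum at the reactant end of the path. The calculation gives a barrier of 98.9 kcal/mol in electronic energy above the minimum at the reactant end of the path at B3LYP-D3(BJ)/def2-SVP in the gas phase. The blind forecast of 55.0 kcal/mol for the barrier in electronic energy above the minimum at the reactant end of the path at B3LYP-D3(BJ)/def2-SVP in the gas phase was 43.9 kcal/mol too low.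

B: And where does the step end?

A: It closes with a reaction energy in electronic energy between the minima at the two ends of the path at B3LYP-D3(BJ)/def2-SVP in the gas phase that comes to -1.1 kcal/mol.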